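`C[C:1](C)=[N+:6]=[N-:4].C[C:2](C)=[N:8]C(F)(F)F`

Where do you find C1-C2 and N4-N8 in this reaction, and what has to give way for them? Look at the drawing: `C[C:1](C)=[N+:6]=[N-:4].C[C:2](C)=[N:8]C(F)(F)F>>C[C:1]1(C)[N:6]=[N:4][N:8](C(F)(F)F)[C:2]1(C)C`.

As drawn, from left to right, this step is a 1,3-dipolar cycloaddition of a diazo compound to an imine.

What do you have on the left? One molecule is the diazo compound `C[C:1](C)=[N+:6]=[N-:4]`: C1 carries two methyl groups and is double-bonded to N6, and N6 is double-bonded to the terminal N4. N6 bears a formal plus charge, N4 a formal minus charge. The other molecule is the imine `C[C:2](C)=[N:8]C(F)(F)F`: C2 carries two methyl groups and is double-bonded to N8, and N8 carries a trifluoromethyl group. And on the right? You have one molecule, `C[C:1]1(C)[N:6]=[N:4][N:8](C(F)(F)F)[C:2]1(C)C`, with a ring of five atoms in the order C1, N6, N4, N8, C2, and it carries no formal charge. Which bonds are new? C1-C2 forms, joining the two carbons that bear the methyl groups, and N4-N8 forms, closing the ring. Which bonds are gone? No bond breaks outright in the drawing. What you lose are two double bonds: C1-N6 drops to a single bond, and C2-N8 drops to a single bond.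

Reaction energies are differences between the separate, relaxed molecules of the two sides; the two levels differ in how the energy is computed, not in the structures: the geometries are those of B3LYP-D3(BJ)/def2-SVP; the comparison is of electronic energies in the gas phase.

For this step the calculation gives a reaction energy of -23.1 kcal/mol at M06-2X/def2-TZVP and of -26.5 kcal/mol at ωB97M-V/def2-TZVP: the reaction energy shifts by -3.4 kcal/mol.

For this class (69 counted steps), shifts run from -4.2 kcal/mol to -2.9 kcal/mol in eight cases of ten, with a median of -3.7 kcal/mol; this step, one of those counted, lies inside that span.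

On a further step of the class, its reaction energy at M06-2X/def2-TZVP less 3.7 kcal/mol stands for the one at ωB97M-V/def2-TZVP, with a margin of 0.8 kcal/mol, as far as that span reaches from the median; it is the shift's spread that the margin measures: how near either level comes to the true value is another matter.

Worked on this step, -23.1 kcal/mol less 3.7 kcal/mol makes -26.8 kcal/mol, where ωB97M-V/def2-TZVP gives -26.5 kcal/mol; the two values lie 0.3 kcal/mol apart, inside the margin; without the median shift the two values lie 3.4 kcal/mol apart.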